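I start with what is drawn. One molecule is `O[CH:5]=[CH2:3]`: a hydroxyl group sits on C5, and C3 is a plain methylene end. The other is `C=N[C:9](=[C:6]=C)[NH2:1]`. Here C9 carries the amino nitrogen N1 with H1 on it, and also an imine nitrogen that bears a methylene group. C6 is the middle carbon of a cumulated pair of double bonds, joined to C9 on one side and to a terminal methylene on the other.

Now the product, `[H]/[N:1]=[C:9](\N=C)[C:6](=C)[CH:5](O)[CH3:3]`. I go through the bonds one at a time. C5-C6 forms. C3-H1 forms. N1-H1 breaks. C9-N1 rises to a double bond. C9-C6 drops to a single bond. C5-C3 drops to a single bond. That makes six changes. C3 turns into a methyl group, and C5 keeps its hydroxyl group.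

I trace the reacting atoms: N1, H1, C3, C5, C6, C9, and back to N1. At the saddle point these atoms form a ring of six.

Now I need an energy, and an energy needs a convention. For what comes next, the level is B3LYP-D3(BJ)/def2-SVP in the gas phase and the energies are given in electronic energy, unless something else is named; a barrier is counted from the separated molecules.

How high is the climb at the level that found the geometries? The calculation gives a barrier in electronic energy above the separated molecules at B3LYP-D3(BJ)/def2-SVP in the gas phase that comes to 16.0 kcal/mol.

What does the number do when the level changes and the geometries stay? I take the nearest name to begin with. According to the calculation, going from B3LYP-D3(BJ)/def2-SVP to B3LYP/def2-SVP//B3LYP-D3(BJ)/def2-SVP, in electronic energy in the gas phase, raises the barrier, counted from the separated molecules, by 6.7 kcal/mol. The result there is a barrier in electronic energy above the separated molecules at B3LYP/def2-SVP//B3LYP-D3(BJ)/def2-SVP in the gas phase that comes to 22.7 kcal/mol.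

Then the remaining level, with another name and another basis set. By the calculation, going from B3LYP-D3(BJ)/def2-SVP to M06-2X/def2-TZVP//B3LYP-D3(BJ)/def2-SVP, in electronic energy in the gas phase, raises the barrier, counted from the separated molecules, by 9.2 kcal/mol. The calculation then puts this same step at a barrier in electronic energy above the separated molecules at M06-2X/def2-TZVP//B3LYP-D3(BJ)/def2-SVP in the gas phase that comes to 25.2 kcal/mol.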